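`C[Si](C)(C)c1cc[n:4][c:8]([N:7]=[N+:9]=[N-:1])c1`

Notes for later, structures before anything else. The pyridine ring carries two groups. On C8, the ring carbon directly bonded to the ring nitrogen N4, sits the azide chain: N7 is attached to C8, N9 in the middle bears the formal plus charge, and N1 at the free end bears the formal minus charge. A trimethylsilyl group sits on the ring carbon para to N4, and it stays there on both sides of the arrow.

Written out, the step is `C[Si](C)(C)c1cc[n:4][c:8]([N:7]=[N+:9]=[N-:1])c1>>C[Si](C)(C)c1cc[n:4]2[c:8](c1)[n:7][n:9][n:1]2`.

The step drawn here, read from left to right, is an azide-tetrazole ring closure.

Compare the two sides. N4 and N1 are unbonded on the left and bonded on the right, so N4-N1 forms. Nothing breaks as drawn: the chain stays attached at C8, and its three nitrogens stay linked to each other. Two more bonds are in play, C8-N7 and N9-N1. The new ring takes in N4, C8, N7, N9 and N1. The product as drawn is a five-membered ring fused to a six-membered ring, and it carries no formal charges.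

What is open? How high is the climb? Where along the stretch in which the bonds change does the transition state lie? In how many stages do the bonds change? At what place does the new bond reach the midpoint of its change? And how do the two ends of the path compare in energy?

Conventions, for my own later reading. What follows is electronic energy at B3LYP-D3(BJ)/def2-SVP in the gas phase wherever nothing else is named, with each barrier counted from the minimum at the reactant end of the path. For tracking the new bond, by bond order is meant the Wiberg bond order in the IAO basis.

The thing to watch along the path is the distance between N4 and N1, and at 26% of the stretch of the path in which the bonds change the electronic energy at B3LYP-D3(BJ)/def2-SVP in the gas phase is 18.6 kcal/mol above the minimum at the reactant end of the path, with N4-N1 at 2.21 Å (bond order 0.24).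

Now the top of the climb. The saddle point gives a barrier in electronic energy above the minimum at the reactant end of the path at B3LYP-D3(BJ)/def2-SVP in the gas phase that comes to 20.2 kcal/mol. Beside it stands a barrier in electronic energy above the minimum at the reactant end of the path at ωB97M-V/def2-TZVP//B3LYP-D3(BJ)/def2-SVP in the gas phase that comes to 19.8 kcal/mol.

Where does this saddle point sit on the stretch? The transition state lies at 47% of the stretch of the path in which the bonds change. Judged by how far the bond changes have come, the transition state is early.

And how many stages are there? Along the path the bonds change in one stage.

Where is the midpoint for the new bond? N4-N1 reaches half of its change at 60% of the stretch of the path in which the bonds change.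

Next, look at N4 and N1 once more: at 99% of the stretch of the path in which the bonds change the electronic energy at B3LYP-D3(BJ)/def2-SVP in the gas phase is 4.3 kcal/mol above the minimum at the reactant end of the path, with N4-N1 at 1.42 Å (bond order 1.11).

At 99% of that stretch the path is not yet at its end: the energy there lies 3.9 kcal/mol above the minimum at the product end of the path. The whole step has a reaction energy in electronic energy between the minima at the two ends of the path at B3LYP-D3(BJ)/def2-SVP in the gas phase that comes to 0.4 kcal/mol. B3LYP-D3(BJ)/def2-SVP puts this step's reaction energy too high: on the same geometries ωB97M-V/def2-TZVP gives -5.3 kcal/mol. In electronic energy the step is therefore downhill, not uphill.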